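`Fc1c(F)c(F)c([C@@:8]23[CH:1]=[CH:3][C@@H:11]([CH:9]=[CH:2]2)[CH2:4][CH2:10]3)c(F)c1F`

Notes for later, straight from the drawing. C8 carries the pentafluorophenyl group, an aryl ring with fluorine on all five of its remaining carbons, including the two carbons flanking the link to C8; C11, the other bridgehead, carries one hydrogen.

The step as drawn: `Fc1c(F)c(F)c([C@@:8]23[CH:1]=[CH:3][C@@H:11]([CH:9]=[CH:2]2)[CH2:4][CH2:10]3)c(F)c1F>>Fc1c(F)c(F)c(-[c:8]2[cH:1][cH:3][cH:11][cH:9][cH:2]2)c(F)c1F.[CH2:4]=[CH2:10]`.

The step drawn here, read from left to right, is a retro-Diels-Alder loss of an alkene from a bicyclooctadiene to an arene.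

Start with the reactant's skeleton. Three bridges of two carbons each link C8 and C11. The C1 and C3 bridge has a double bond between its carbons, and so does the C2 and C9 bridge; C1 and C2 are the ones bonded to C8, while C3 and C9 are bonded to C11. The third bridge is saturated: C10 is bonded to C8, C4 is bonded to C11, and each bears two hydrogens. C1, C2, C3 and C9 bear one hydrogen each. C8, C1, C3, C11, C9 and C2 make up a six-membered ring, and the saturated bridge spans it between C8 and C11.

Two bonds break: C8-C10 and C11-C4. These are the two single bonds tying the saturated bridge to the bridgeheads, so C4 and C10 leave as one molecule, and C4-C10 rises to a double bond. Inside the six-membered ring, C8-C1, C8-C2, C3-C11 and C11-C9 gain double-bond character, while C1-C3 and C9-C2 stop being isolated double bonds. New on the right: ethene, and a benzene ring that keeps the pentafluorophenyl group on C8 as a biaryl link.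

Both barriers count from the reactant at its lowest located minimum, at B3LYP-D3(BJ)/def2-SVP in the gas phase, with geometries and harmonic frequencies of that level; in this class one molecule passes through the saddle point. Added here is the change in zero-point energy, the energy that a molecule's vibrations keep even at absolute zero. In electronic energy 26.2 kcal/mol, with zero-point energy 23.8 kcal/mol: this reaction's correction comes to -2.4 kcal/mol. Four in five of 113 counted reactions of the class show a correction from -3.0 kcal/mol to -2.5 kcal/mol, median -2.7 kcal/mol. A margin of 0.3 kcal/mol around the electronic barrier less 2.7 kcal/mol took in at least four in five of these reactions: keep it for a further reaction. 26.2 kcal/mol less 2.7 kcal/mol leaves 23.5 kcal/mol; computed: 23.8 kcal/mol; the gap, 0.3 kcal/mol, lies inside the margin. On the same geometries the more reliable ωB97M-V/def2-TZVP gives this step an electronic barrier of 34.0 kcal/mol.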